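`CCOc1ccc[n:9]c1.COC(=O)[CH2:1][Br:3]`

How high is the climb when the ring nitrogen N9 attacks C1 here, and where along the way does the transition state lie?

Let us begin with the drawing, since a good deal can be read from it: `CCOc1ccc[n:9]c1.COC(=O)[CH2:1][Br:3]>>CCOc1ccc[n+:9]([CH2:1]C(=O)OC)c1.[Br-:3]`. The six-membered ring on the left holds one nitrogen and carries an ethoxy group. A single ring carbon stands between the carbon with that ethoxy group and N9. In the other reactant, C1 is a methylene carbon with two hydrogens, and it is joined to Br3 and to the carbonyl carbon of a methyl ester group. Now compare the two sides of the arrow. N9-C1 forms and C1-Br3 breaks. N9 ends up with a formal positive charge, and Br3 ends up as a bromide ion.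

The step drawn here, read from left to right, is a Menshutkin-type alkylation of an azine at nitrogen by an alkyl halide.

From these structures one would expect the nitrogen to attack C1 from the side opposite Br3. The displacement would run through a single transition state with no intermediate. The forecaster reasoned that the ethoxy group would leave N9 an ordinary nucleophile. It reasoned that the ester group should make C1 receptive to the incoming nitrogen. It expected a barrier somewhat under that of a plain alkyl bromide. The forecaster reasoned that the nitrogen would begin its new bond before C1-Br3 had stretched far. It pictured the halide departing as charge gathers on nitrogen. It judged that the transition state would be central.

Now we can turn to the calculation. Unless something else is named, an energy here is an electronic energy at B3LYP-D3(BJ)/ma-def2-SVP (with p functions on hydrogen) in a conductor-like polarizable continuum model of acetonitrile, and a barrier is counted from the complex of the two partners; the geometries were optimised in that medium too. Charges are IAO charges and bond orders are Wiberg bond orders in the IAO basis.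

Where does the transition state lie? The transition state comes at 42% of the stretch of the path in which the bonds change. At that point, look at N9-C1 and C1-Br3: 42% into the stretch of the path in which the bonds change, the electronic energy at B3LYP-D3(BJ)/ma-def2-SVP (with p functions on hydrogen) in a conductor-like polarizable continuum model of acetonitrile stands at 10.9 kcal/mol above the complex of the two partners; N9-C1 is 2.14 Å long (bond order 0.32), C1-Br3 is 2.41 Å long (0.52). The blind forecast that the transition state would be central does not hold: judged by how far the bond changes have come, the transition state is early.

How high is the climb? One figure is a barrier of 16.8 kcal/mol in electronic energy above the complex of the two partners at ωB97M-V/def2-TZVP//B3LYP-D3(BJ)/ma-def2-SVP (with p functions on hydrogen) in a conductor-like polarizable continuum model of acetonitrile. Along the path itself the climb comes out as a barrier of 10.9 kcal/mol in electronic energy above the complex of the two partners at B3LYP-D3(BJ)/ma-def2-SVP (with p functions on hydrogen) in a conductor-like polarizable continuum model of acetonitrile. The blind forecast of 16.0 kcal/mol for the barrier in electronic energy above the complex of the two partners at B3LYP-D3(BJ)/ma-def2-SVP (with p functions on hydrogen) in a conductor-like polarizable continuum model of acetonitrile was 5.1 kcal/mol too high.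

Do the two bonds change together or one after the other? The blind forecast that N9-C1 would change before C1-Br3 along the path has the numbers leaning against it: the bond orders at the transition state put C1-Br3 ahead, though the lead is not wide enough on every measure for a firm call. As to the shape of the path, the forecast that the path would run in one stage holds: along the path the bonds change in one stage.

Return now to N9-C1 and C1-Br3: 95% into the stretch of the path in which the bonds change, the electronic energy at B3LYP-D3(BJ)/ma-def2-SVP (with p functions on hydrogen) in a conductor-like polarizable continuum model of acetonitrile stands at 10.8 kcal/mol below the complex of the two partners; N9-C1 is 1.61 Å long (bond order 0.85), C1-Br3 is 2.89 Å long (0.05).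

At 95% of that stretch the path is not yet at its end: the energy there lies 13.1 kcal/mol above the minimum at the product end of the path. The calculation gives a reaction energy of -23.9 kcal/mol in electronic energy between the minima at the two ends of the path at B3LYP-D3(BJ)/ma-def2-SVP (with p functions on hydrogen) in a conductor-like polarizable continuum model of acetonitrile.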